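`FC(F)(F)[C:4]([C+](Cl)[CH:5]=[CH2:2])=[CH2:9]`

C2-C9 has to be made, and the double bonds C2-C5 and C4-C9 have to give way to single bonds, in the reaction `FC(F)(F)[C:4]([C+](Cl)[CH:5]=[CH2:2])=[CH2:9]>>FC(F)(F)[C:4]1=C(Cl)[CH+:5][CH2:2][CH2:9]1`. As drawn, from left to right, this step is a 4 pi electrocyclic ring closure of a pentadienyl cation. The reactant `[CH2:2]=[CH:5][C+](Cl)[C:4](=[CH2:9])C(F)(F)F` is an open chain of five carbons, with C9 at one end and C2 at the other. Both ends are plain methylene groups, each drawn with a double bond inward: C9 to C4 and C2 to C5. The carbon in the middle of the chain stands between C4 and C5, carries a chlorine and no hydrogen, and holds the formal positive charge as drawn. C4 carries the trifluoromethyl group and no hydrogen. C5 carries one hydrogen. The bond from C4 to the trifluoromethyl group and the bond from the middle carbon to chlorine are the same on both sides of the arrow. No atom is lost or gained, and reactant and product have the same formula. For C2-C9 to form, the two ends of the one chain have to meet. What is new in the product `FC(F)(F)[C:4]1=C(Cl)[CH+:5][CH2:2][CH2:9]1` is a five-membered ring, closed by C2-C9. C2 and C9 are now ring methylene groups joined to each other. The one double bond of the ring runs from C4 to the chlorine-bearing carbon. C5 now bears the formal positive charge, beside its hydrogen. On geometries from B3LYP-D3(BJ)/def2-SVP throughout: electronic energies in the gas phase, with barriers from the reactant at its lowest located minimum. This step's barrier reads 15.6 kcal/mol at B3LYP/def2-SVP and 14.9 kcal/mol at B3LYP-D3(BJ)/def2-SVP, a move by -0.7 kcal/mol. Eight of ten of the 87 steps of its class computed alike show a move between -2.3 kcal/mol and -0.2 kcal/mol, with a median of -1.2 kcal/mol: this step lies inside that span. Add the class's median to a barrier at B3LYP/def2-SVP: in eight of ten or more of these steps the sum lay within 1.1 kcal/mol of the barrier at B3LYP-D3(BJ)/def2-SVP; on a next step of the class allow for as much. For this step the sum is 14.4 kcal/mol and the barrier at B3LYP-D3(BJ)/def2-SVP 14.9 kcal/mol: 0.5 kcal/mol apart, within the allowance; with nothing added the two barriers lie 0.7 kcal/mol apart; this step is one of the 87 steps counted.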